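Which number is the barrier of this step, when one saddle point seems to carry several?

Start with the drawing: `O=[S:7]1(=O)[CH2:10][CH:1]=[CH:4][CH:2]=[C:3](Oc2ccccc2)[CH2:5]1>>O=[S:7]=O.c1ccc(O[C:3](/[CH:2]=[CH:4]\[CH:1]=[CH2:10])=[CH2:5])cc1`. The ring as drawn has seven members. Sulfur S7 carries two oxygens and is bonded to the methylene carbons C10 and C5. C5 is joined to C3, and C3 bears the phenoxy group. C10 is joined to C1, a ring carbon with one hydrogen. The bonds C10-S7 and C5-S7 break, and sulfur dioxide leaves. As drawn, C10-C1, C4-C2 and C3-C5 rise to double bonds, and C1-C4 and C2-C3 drop to single bonds.

As drawn, from left to right, this step is a cheletropic loss of sulfur dioxide from a 2,7-dihydrothiepine 1,1-dioxide to a hexa-1,3,5-triene whose middle double bond is cis along the chain.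

The forecaster reasoned that the two carbon-sulfur bonds should break in a concerted and fairly synchronous way with little charge separation. It expected the phenoxy group on C3 to change the barrier only slightly, with that group off the carbons that break from sulfur. The forecaster judged that such rings should lose sulfur dioxide on heating at moderate temperatures, and it inferred its barrier from that. For the reaction energy, the forecaster reasoned that two carbon-sulfur sigma bonds would be traded for the pi bonds of sulfur dioxide and one more carbon-carbon pi bond, a mistaken tally, since both sulfur-oxygen double bonds are already drawn in the reactant and what sulfur gains is a lone pair. It expected the reaction to cost energy, and it reasoned that the gained conjugation and the phenoxy donor on C3 should pull the cost toward zero.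

Now for what the calculation holds. The level is ωB97M-V/def2-TZVP//B3LYP-D3(BJ)/def2-SVP in the gas phase and the energies are given in electronic energy, unless something else is named; a barrier is counted from the reactant at its lowest located minimum. For this step the calculation gives a barrier in electronic energy above the reactant at its lowest located minimum at ωB97M-V/def2-TZVP//B3LYP-D3(BJ)/def2-SVP in the gas phase that comes to 33.8 kcal/mol. The blind forecast of 33.0 kcal/mol for the barrier in electronic energy above the reactant at its lowest located minimum at ωB97M-V/def2-TZVP//B3LYP-D3(BJ)/def2-SVP in the gas phase lies 0.8 kcal/mol under the calculated value and counts as a hit.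

From here we change one thing at a time, starting with the kind of energy. Zero-point energy is the vibrational energy that a molecule keeps even at absolute zero. Its inclusion yields a barrier in electronic energy with zero-point energy above the reactant at its lowest located minimum at ωB97M-V/def2-TZVP//B3LYP-D3(BJ)/def2-SVP in the gas phase that comes to 31.6 kcal/mol. Going from electronic energy to electronic energy with zero-point energy at B3LYP-D3(BJ)/def2-SVP in the gas phase lowers the barrier, counted from the reactant at its lowest located minimum, by 2.2 kcal/mol.

Enthalpy is the next kind, and here the step has a barrier in enthalpy above the reactant at its lowest located minimum at ωB97M-V/def2-TZVP//B3LYP-D3(BJ)/def2-SVP in the gas phase that comes to 31.9 kcal/mol. Going from electronic energy to enthalpy at B3LYP-D3(BJ)/def2-SVP in the gas phase lowers the barrier, counted from the reactant at its lowest located minimum, by 1.9 kcal/mol.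

Free energy comes next, with a barrier in free energy (harmonic, 1 atm) above the reactant at its lowest located minimum at ωB97M-V/def2-TZVP//B3LYP-D3(BJ)/def2-SVP in the gas phase that comes to 31.2 kcal/mol. Going from electronic energy to free energy (harmonic, 1 atm) at B3LYP-D3(BJ)/def2-SVP in the gas phase lowers the barrier, counted from the reactant at its lowest located minimum, by 2.6 kcal/mol.

A second treatment of the low modes yields a barrier in free energy (low modes after Grimme, 1 atm) above the reactant at its lowest located minimum at ωB97M-V/def2-TZVP//B3LYP-D3(BJ)/def2-SVP in the gas phase that comes to 31.1 kcal/mol. Going from electronic energy to free energy (low modes after Grimme, 1 atm) at B3LYP-D3(BJ)/def2-SVP in the gas phase lowers the barrier, counted from the reactant at its lowest located minimum, by 2.7 kcal/mol.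

The standard state is the remaining choice. The harmonic route has a barrier in free energy (harmonic, 1 M) above the reactant at its lowest located minimum at ωB97M-V/def2-TZVP//B3LYP-D3(BJ)/def2-SVP in the gas phase that comes to 31.2 kcal/mol, and the low-mode route has a barrier in free energy (low modes after Grimme, 1 M) above the reactant at its lowest located minimum at ωB97M-V/def2-TZVP//B3LYP-D3(BJ)/def2-SVP in the gas phase that comes to 31.1 kcal/mol.

Now keep the structures and change the level of theory instead. On the geometries optimised at B3LYP-D3(BJ)/def2-SVP, the saddle point's and those of the minima on both sides, the barrier in electronic energy above the reactant at its lowest located minimum in the gas phase comes to 16.5 kcal/mol at B3LYP-D3(BJ)/def2-SVP, 17.4 kcal/mol at B3LYP/6-31G(d), 24.2 kcal/mol at PBE0-D3(BJ)/def2-SVP and 33.8 kcal/mol at ωB97M-V/def2-TZVP. Each of the two other levels can be set against the one that supplied the geometries. In electronic energy in the gas phase, the change from B3LYP-D3(BJ)/def2-SVP to B3LYP/6-31G(d)//B3LYP-D3(BJ)/def2-SVP moves the barrier, counted from the reactant at its lowest located minimum, by 0.9 kcal/mol, which counts as about the same. In electronic energy in the gas phase, the change from B3LYP-D3(BJ)/def2-SVP to PBE0-D3(BJ)/def2-SVP//B3LYP-D3(BJ)/def2-SVP raises the barrier, counted from the reactant at its lowest located minimum, by 7.7 kcal/mol.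

Finally, where does the step lead? The path ends on a reaction energy of 19.7 kcal/mol in electronic energy between the minima at the two ends of the path at ωB97M-V/def2-TZVP//B3LYP-D3(BJ)/def2-SVP in the gas phase. Beside it stands a reaction energy of 9.0 kcal/mol in electronic energy between the minima at the two ends of the path at B3LYP-D3(BJ)/def2-SVP in the gas phase. Last comes a reaction energy of 20.8 kcal/mol in electronic energy between the separate, relaxed molecules of the two sides at ωB97M-V/def2-TZVP//B3LYP-D3(BJ)/def2-SVP in the gas phase. The blind forecast of 5.0 kcal/mol for the reaction energy in electronic energy between the separate, relaxed molecules of the two sides at ωB97M-V/def2-TZVP//B3LYP-D3(BJ)/def2-SVP in the gas phase lies 15.8 kcal/mol under the calculated value.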